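`C/[CH:6]=[C:8](\[OH:3])[CH2:7]C#N`

Question: how does the cyanomethyl carbon C7 of `C/[CH:6]=[C:8](\[OH:3])[CH2:7]C#N` travel from C8 to C6, where on the way does the energy peak, and how high is that peak?

Start with what the drawing shows. C6 and C8 are joined by a double bond. C8 carries the hydroxyl oxygen O3 and the methylene carbon C7, and C7 in turn carries the cyano group. C6 carries a methyl group and one hydrogen. In the product `[H]/[O+:3]=[C-:8]\[CH:6](C)[CH2:7]C#N` the methylene carbon sits on C6, which now has four single bonds: to the methyl group, to its hydrogen, to C7 and to C8. C8 keeps only two neighbours, O3 and C6, and is drawn with a negative formal charge next to a positively charged O3. Read as a list of bond changes, C7-C6 forms and C7-C8 breaks. The reacting carbons C6, C7 and C8 make a ring of three atoms at the transition state.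

What would one expect from these structures alone? The forecaster reasoned that the step gives up a double bond and a full octet on every heavy atom for a two-coordinate carbon. It thought that the lone pair on oxygen would make up for this only in part. The forecaster judged that the cyano group would do nothing for the bridged arrangement, in the mistaken belief that it stands one atom away from the migrating centre, when it is in fact bonded directly to that carbon. From this it expected a costly climb and a late transition state, with the migrating carbon already close to its new partner. The forecaster pictured a single bridged geometry in which one bond would loosen while the other tightens. It therefore expected that the two bonds would change together and that the path would run in one stage.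

Now follow the path. Two conventions come in here: the level is B3LYP-D3(BJ)/def2-SVP in the gas phase and the energies are given in electronic energy, unless something else is named; a barrier is counted from the minimum at the reactant end of the path; and bond orders are Wiberg bond orders in the IAO basis and charges are IAO charges.

The place to look is the triangle of C6, C7 and C8, and in particular the two distances from C7. On the reactant side of the summit, at 25% of the stretch of the path in which the bonds change the electronic energy at B3LYP-D3(BJ)/def2-SVP in the gas phase is 72.9 kcal/mol above the minimum at the reactant end of the path, with C7-C6 at 2.09 Å (bond order 0.18), C7-C8 at 1.72 Å (0.77).

Where does the summit itself stand? In the calculation, the transition state lies at 48% of the stretch of the path in which the bonds change. On that placement, the blind forecast that the transition state would be late does not hold: judged by how far the bond changes have come, the transition state is central.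

How high is it? The top of the path corresponds to a barrier in electronic energy above the minimum at the reactant end of the path at B3LYP-D3(BJ)/def2-SVP in the gas phase that comes to 83.8 kcal/mol. A single-point energy on the same geometries yields a barrier in electronic energy above the minimum at the reactant end of the path at ωB97M-V/def2-TZVP//B3LYP-D3(BJ)/def2-SVP in the gas phase that comes to 81.9 kcal/mol. Set against these values, the blind forecast of 65.0 kcal/mol for the barrier in electronic energy above the minimum at the reactant end of the path at B3LYP-D3(BJ)/def2-SVP in the gas phase was 18.8 kcal/mol too low.

The next matter is the pace of the two bonds to C7. For the new bond, C7-C6 is half changed at 47% of the stretch of the path in which the bonds change, and for the old one, C7-C8 is half changed at 45% of that stretch. As for the sequence, the blind forecast that the two bonds would change together along the path is left without a verdict here.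

Then there is the profile as a whole. The forecast that the path would run in one stage holds: the path runs in one stage.

What remains is the product end, where the same two distances from C7 are worth a final look: at 95% of the stretch of the path in which the bonds change the electronic energy at B3LYP-D3(BJ)/def2-SVP in the gas phase is 62.7 kcal/mol above the minimum at the reactant end of the path, with C7-C6 at 1.60 Å (bond order 0.91), C7-C8 at 2.22 Å (0.08).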